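Student: If I look only at the drawn structures of this ring closure, how high a barrier should I picture, and what does the transition state look like?

Tutor: Let us begin where the forecaster began. The forecaster thought at once of a thermal ring closure of a conjugated diene, in which the two end carbons swing toward each other. The structures say as much. The reactant is `C[C:8](C)=[CH:9]/[C:4](O)=[CH:5]\O` and the product is `C[C:8]1(C)[CH:9]=[C:4](O)[CH:5]1O`. C8 carries the two methyl groups, C5 carries a hydroxyl group, and C4 carries the other hydroxyl group. C8-C5 forms, and that closes a ring of four carbons in the product. C4-C5 drops to a single bond, C8-C9 drops to a single bond, and C4-C9 rises to a double bond.

Now the reasoning toward an energy. The forecaster reasoned that the small ring would be costly and that the open diene should profit from its conjugation, so that the closure would run uphill. It reasoned that the closure barrier should equal the barrier of the reverse opening plus that energy difference. The forecaster judged such openings to be demanding, so it expected the closure to lie above the common pericyclic range. The hydroxyl group at the terminus was expected to ease the new bond slightly, while the two methyl groups were expected to make it harder to form.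

Then the geometry. The forecaster pictured the end carbons as already rotated at the saddle point, and it expected partial bonding between them at a distance inside the contact of unbonded atoms. The forecaster argued that an uphill closure should have a transition state that looks like the product, so it expected a late one.

Now to the calculation, geometry first. The reacting atoms form a ring of four atoms at the saddle point, and the optimised structure there has a C8-C5 distance of 2.29 Å at the transition state, against a C8-C5 distance of 1.59 Å at the product end of the path. On that distance, the blind forecast of 2.15 Å for C8-C5 at the transition state came out 0.14 Å too short, which counts as a hit. The motion across the saddle point carries a single imaginary frequency of 490i cm-1.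

Before we ask about the height, a word on how the energies are counted: barriers are counted from the minimum at the reactant end of the path; unless something else is named they are given in electronic energy, in the gas phase, at ωB97M-V/def2-TZVP//B3LYP-D3(BJ)/def2-SVP. The two ends of the path are separated by a reaction energy of 1.9 kcal/mol in electronic energy between the minima at the two ends of the path at ωB97M-V/def2-TZVP//B3LYP-D3(BJ)/def2-SVP in the gas phase. The climb itself comes out as a barrier in electronic energy above the minimum at the reactant end of the path at ωB97M-V/def2-TZVP//B3LYP-D3(BJ)/def2-SVP in the gas phase that comes to 49.5 kcal/mol. The blind forecast of 42.0 kcal/mol for the barrier in electronic energy above the minimum at the reactant end of the path at ωB97M-V/def2-TZVP//B3LYP-D3(BJ)/def2-SVP in the gas phase came out 7.5 kcal/mol too low.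

What remains is how far the bonds have come at the top. A convention is needed here as well: charges are IAO charges and bond orders are Wiberg bond orders in the IAO basis, at B3LYP-D3(BJ)/def2-SVP. The calculation finds C8-C5 with a bond order of 0.46 at the transition state, and around the ring C4-C5 with a bond order of 1.28, C4-C9 with a bond order of 1.49 and C8-C9 with a bond order of 1.31. For the new bond, C8-C5 stands at 47% of its change in bond order, and along the path the bonds change in one stage. As for where the saddle point lies along the path, the blind forecast that the transition state would be late does not hold: the transition state is central.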